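The bonds to be made and broken are read from the labelled reaction `[CH2:2]=[S+:4][O-:9].CC(C)(C)C(=O)[CH:8]=[CH2:7]>>CC(C)(C)C(=O)[C@H:8]1[CH2:2][S:4][O:9][CH2:7]1`. As drawn, from left to right, this step is a 1,3-dipolar cycloaddition of a sulfine (a thiocarbonyl oxide) to an alkene. Two molecules stand on the left. The sulfine `[CH2:2]=[S+:4][O-:9]` is a chain of three heavy atoms: the methylene carbon C2 is double-bonded to S4, and S4, with a formal positive charge, is singly bonded to O9, which has a formal negative charge. The alkene `CC(C)(C)C(=O)[CH:8]=[CH2:7]` is a vinyl ketone: the methylene carbon C7 is double-bonded to C8, and C8 carries one hydrogen and the carbonyl carbon of a ketone group whose other substituent is a tert-butyl group. One molecule stands on the right, `CC(C)(C)C(=O)[C@H:8]1[CH2:2][S:4][O:9][CH2:7]1`, a neutral five-membered ring of three carbons, one sulfur and one oxygen. Two new bonds appear in it: C2-C8 forms between the methylene end of the sulfine and the substituted alkene carbon, and O9-C7 forms between the oxygen end of the sulfine and the methylene end of the alkene. C2-S4 drops to a single bond, and C8-C7 drops to a single bond. No pair of bonded atoms is separated. In the product, C8 is a stereocentre, with hydrogen, the ketone group, C2 and C7 as its four substituents. Both levels are run on one set of geometries, from B3LYP-D3(BJ)/def2-SVP; reaction energies are differences between the separate, relaxed molecules of the two sides; all energies are electronic energies in the gas phase. At B3LYP-D3(BJ)/def2-SVP this step's reaction energy is -43.9 kcal/mol; at ωB97M-V/def2-TZVP it is -35.0 kcal/mol: a shift of +8.9 kcal/mol. Within the class, over 512 counted steps, shifts run from +6.5 kcal/mol to +9.6 kcal/mol in eight cases of ten, with a median of +8.1 kcal/mol; this step is among those counted and lies inside that span. For a further step in this class, the reaction energy at ωB97M-V/def2-TZVP is estimated as the one at B3LYP-D3(BJ)/def2-SVP plus 8.1 kcal/mol, give or take 1.6 kcal/mol, that span's farthest reach from its median; the margin tells how well the one level can stand in for the other in this class, not how accurate either is. Applied to this step, the rule turns -43.9 kcal/mol into -35.8 kcal/mol (plus 8.1 kcal/mol), against -35.0 kcal/mol at ωB97M-V/def2-TZVP, 0.8 kcal/mol away, inside the margin.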